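`C/[CH:4]=[CH:3]/[CH:8]=[CH:7]/C#N.C[CH:9]=[O:2]`

What does this step build from its two molecules, and between which labelled atoms do its bonds change? A methyl group sits on C4 and a cyano group on C7, the two ends of the diene, and a methyl group sits on C9, the carbonyl carbon of acetaldehyde, in `C/[CH:4]=[CH:3]/[CH:8]=[CH:7]/C#N.C[CH:9]=[O:2]>>C[C@@H:4]1[CH:3]=[CH:8][C@H:7](C#N)[C@H:9](C)[O:2]1`. The step drawn here, read from left to right, is a hetero-Diels-Alder reaction of a diene with a heterodienophile. The diene is an open chain of four carbons, C4, C3, C8 and C7, with its double bonds at C3-C4 and C7-C8, both drawn trans, and with one hydrogen on each of its two inner carbons, C3 and C8. The heterodienophile, acetaldehyde, brings the carbon-oxygen double bond C9-O2, and C9 carries one hydrogen beside its methyl group. The product is a ring of six atoms, O2, C4, C3, C8, C7 and C9, with oxygen as its one heteroatom. Two bonds form: C7-C9 is a new bond from the cyano-bearing end of the diene to the carbonyl carbon, and C4-O2 is a new bond from the methyl-bearing end to the oxygen. No bond is lost outright. C3-C4, C7-C8 and C9-O2 each drops to a single bond, and C8-C3 rises to a double bond. C4, C7 and C9 are drawn as three stereocentres in the product. Reaction energies are differences between the separate, relaxed molecules of the two sides; the energies are electronic, in the gas phase; both levels are run on one set of geometries, from B3LYP-D3(BJ)/def2-SVP. From B3LYP/def2-SVP to B3LYP-D3(BJ)/def2-SVP this step's reaction energy goes from -13.4 kcal/mol to -20.8 kcal/mol: the reaction energy shifts by -7.4 kcal/mol. Over 648 counted steps of this class, the shift has a median of -6.7 kcal/mol, eight of ten from -8.3 kcal/mol to -5.1 kcal/mol; among those counted, this step lies inside that span. With a further step of this class in hand, take 6.7 kcal/mol off its reaction energy at B3LYP/def2-SVP to estimate the one at B3LYP-D3(BJ)/def2-SVP, give or take 1.6 kcal/mol, that span's farthest reach from its median; the margin tells how well the one level can stand in for the other in this class, not how accurate either is. On this step: -13.4 kcal/mol less 6.7 kcal/mol gives -20.1 kcal/mol; the value computed at B3LYP-D3(BJ)/def2-SVP is -20.8 kcal/mol, a gap of 0.7 kcal/mol, inside the margin.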